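Start with what the forecaster had in front of it: the structures and the bonds that change. It saw no number from the calculation. You get the same view now, so here is the step as drawn: `c1nccnc1-c1[cH:3][cH:4][c:7](NC(COc2ccc3c(ccc(C#N)c3)c2)=O)nc1.[CH3:6]>>c1c(OCC(N[C:7]2N=CC(=[CH:3][C@H:4]2[CH3:6])c2nccnc2)=O)ccc2cc(ccc21)C#N`.

The drawing shows an attack of a small carbon radical on a carbon of a six-membered aromatic ring.

What can you read off the drawing? The ring has six members, and C4 sits between C7 and C3. In the product, C4 carries the methyl carbon C6 and a hydrogen. C4-C6 forms, and C7-C4 and C4-C3 each drop to a single bond.

So what would someone reason from this alone? The forecaster reasoned that the attack would cost the ring its aromatic stabilization. It expected the new sigma bond and the spreading of the unpaired electron to repay only part of that cost. The forecaster reasoned that this electron would spread over C7, C3 and the far ring carbon beside nitrogen. C7 should carry substantial spin, and the lone pair of its amide nitrogen should offer some help. The forecaster judged that the pyrazinyl group would make the ring slightly more receptive to the methyl radical. It concluded that this electron-poor ring should have a barrier a little below that of a simple benzene ring. The forecaster expected an early transition state because the addition should release energy, and it pictured the forming bond as long there.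

Now for the calculation: the measure is gas-phase electronic energy, from the separated molecules.

OrbMol v2 (a neural network potential) yielded both geometries and energies.

How high is the climb to the saddle point? The calculation gives a barrier that comes to 7.6 kcal/mol. The barrier rests on one initial conformer.

The blind guess of 8.0 kcal/mol for the barrier turned out 0.4 kcal/mol too high.

And what does the step as a whole give you? It comes with a reaction energy of -17.7 kcal/mol between the separated, relaxed molecules of the two sides. At this level the lost aromatic stabilization is more than repaid, so the guess that only part of it would be repaid did not hold.

Now look at the ring around the attacked carbon. You can read C7-C4 measuring 1.39 Å at the reactant end, then C7-C4 measuring 1.42 Å at the saddle point and C7-C4 measuring 1.50 Å at the product end. The other ring bond at that carbon shows C4-C3 of length 1.38 Å at the path's reactant end, then C4-C3 measuring 1.41 Å at the saddle point and C4-C3 measuring 1.50 Å at the path's end.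

What about the new bond? The computation yields C4-C6 of length 1.55 Å at the path's product end and C4-C6 measuring 2.20 Å at the transition state.

The guess of 2.29 Å for C4-C6 proved 0.09 Å too long. The potential mimics ωB97M-V with def2-TZVPD. To agree with DFT on similar steps, the energy of the separated reactants was raised by four tenths of a kcal/mol.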